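In `Cl[c:2]1o[cH:9][cH:3][cH:7]1.Clc1ccccc1[CH:1]=[O:4]>>Clc1ccccc1[C@H:1]1[C@H:9]2O[C@:2](Cl)([CH:7]=[CH:3]2)[O:4]1` two bonds have to be made, C9-C1 and C2-O4, and no bond is drawn as breaking altogether. Alongside them, C1-O4 drops to a single bond, C9-C3 and C7-C2 each drop to a single bond, and C3-C7 rises to a double bond. What has to be settled next is what differs between the two reactions. The ring partner `Clc1ccco1` is common to both. The aldehyde varies: `[O:4]=[CH:1]c1ccccc1Cl` carries a 2-chlorophenyl group on C1, and `N#Cc1cccc([CH:1]=[O:4])c1` carries a 3-cyanophenyl group on C1. C1 gains a bond in this step, and the varied group stands directly on that reacting atom.

Three things need asking. Does the exchange move the barrier, and in which direction? Does it alter how far the new bonds have come at the transition state? Does it alter where the step ends?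

Before any barrier is compared, the terms: unless something else is named, an energy here is an electronic energy at ωB97M-V/def2-TZVP on geometries from B3LYP-D3(BJ)/def2-SVP in the gas phase and a barrier is counted from the separated molecules. On the barrier itself, going from the 2-chlorophenyl member to the 3-cyanophenyl member raises the barrier in electronic energy above the separated molecules at ωB97M-V/def2-TZVP//B3LYP-D3(BJ)/def2-SVP in the gas phase by 1.4 kcal/mol, from 21.5 kcal/mol to 22.9 kcal/mol.

A gap in energy leaves the transition states themselves still to be inspected. By bond order is meant the Wiberg bond order in the IAO basis, at B3LYP-D3(BJ)/def2-SVP. C9-C1 comes up for inspection now, the bond that forms on the carbon holding the changed group: how much of its change has it made in each member? Then C2-O4, which closes on the oxygen of that same carbon: how much there? And how evenly do the two run? The two members are about the same in the mean share of their change in bond order that the two forming bonds have made, the share of its change in bond order that C9-C1 has made, the share of its change in bond order that C2-O4 has made and the synchronicity, all at the transition state. Placed on the path, the transition state is central in both members.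

Where each step ends has to be known too: how do the two products stand against their separated molecules? The calculation has it that the reaction energy in electronic energy between the separate, relaxed molecules of the two sides at ωB97M-V/def2-TZVP//B3LYP-D3(BJ)/def2-SVP in the gas phase for the 2-chlorophenyl member, -1.5 kcal/mol, is lower than that for the 3-cyanophenyl member, 0.3 kcal/mol.

One check remains: how far does the effect hang on the method used for the energies? For that check, the barrier in electronic energy above the separated molecules at B3LYP-D3(BJ)/def2-SVP in the gas phase for the 3-cyanophenyl member, 22.3 kcal/mol, is higher than that for the 2-chlorophenyl member, 20.9 kcal/mol.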